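Notes to self on the ring closure `[H]/[N:2]=[NH+:9]\[C:5](N)=[N:4]/[C-:8](C)C>>C[C:8]1(C)[NH:2][NH:9][C:5](N)=[N:4]1`.

The forecaster thought first of the formal charges in the drawing: minus on C8, plus on N9. The forecaster reasoned that joining C8 to N2 would cancel both charges at once. It reasoned that such a closure should release a lot of energy, and that with nothing around the molecule to steady separated charges the release should be all the greater. The forecaster argued that the two methyl groups on C8 would make the carbanion a keener nucleophile and would not get in the way of the approach. In the forecaster's view N2 should be a good place to attack, since the positive N9 next door would pull electron density toward itself. The forecaster assumed that the conjugated chain would already keep C8 close to N2. The only cost it pictured was that the flat framework would have to reorganise, so that C8 could pyramidalise and reach N2. From all this the forecaster concluded that the barrier should be small. It reasoned further that the saddle point should come early, with the new bond still long and yet short enough that charge transfer would have started.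

What the drawings themselves say, for my own orientation. The reactant `[H]/[N:2]=[NH+:9]\[C:5](N)=[N:4]/[C-:8](C)C` is an open chain running C8, N4, C5, N9, N2. The product `C[C:8]1(C)[N:4]=[C:5](N)[NH:9][NH:2]1` is a five-membered ring made of these same atoms. C8-N2 forms, and it is the only bond that does. N2-N9 drops to a single bond. C5 keeps its amino group and C8 keeps its two methyl groups on both sides of the arrow.

Now the calculation, geometry before energy. The question about the saddle point is how close C8 has come to N2. The optimised transition state has C8-N2 measuring 2.74 Å at the transition state, and the ring ends with C8-N2 measuring 1.50 Å at the product end of the path. On that distance, the blind forecast of 2.30 Å for C8-N2 at the transition state is 0.44 Å shorter than the calculated value.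

Next, how much bonding there is across that gap. A convention to fix beforehand: by bond order is meant the Wiberg bond order in the IAO basis, by charge the IAO charge, at B3LYP-D3(BJ)/def2-SVP. The saddle point carries a bond order of 0.27 for C8-N2 at the transition state and a bond order of 1.20 for N2-N9. Expressed as progress, C8-N2 has made 20% of its change in bond order. For the shape of the path, along the path the bonds change in one stage. The charges on the two joining atoms go in pairs. C8 has a charge of 0.18 e on C8 at the reactant end of the path and a charge of 0.16 e on C8 at the transition state. N2 has a charge of -0.52 e on N2 at the reactant end of the path and a charge of -0.56 e on N2 at the transition state. The blind forecast that the transition state would be early holds: the saddle point is early.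

Energies come at the end of these notes. Convention: the level is M06-2X/def2-TZVP//B3LYP-D3(BJ)/def2-SVP in the gas phase and the energies are given in electronic energy, unless something else is named; a barrier is counted from the minimum at the reactant end of the path. Closing the ring comes with a -43.9 kcal/mol reaction energy in electronic energy between the minima at the two ends of the path at M06-2X/def2-TZVP//B3LYP-D3(BJ)/def2-SVP in the gas phase. The climb to the saddle point comes out as a 10.5 kcal/mol barrier in electronic energy above the minimum at the reactant end of the path at M06-2X/def2-TZVP//B3LYP-D3(BJ)/def2-SVP in the gas phase. As to its height, the blind forecast of 5.0 kcal/mol for the barrier in electronic energy above the minimum at the reactant end of the path at M06-2X/def2-TZVP//B3LYP-D3(BJ)/def2-SVP in the gas phase lies 5.5 kcal/mol under the calculated value.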